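`O[C@H](C[C:4](c1cccs1)=[O:3])c1cccs1.[RuH:6]<-1<-2<-3<-4<-56(<-[cH]7[cH]5[c]1(C(C)C)[cH]2[cH]3[c]74C)<-[NH2:1]CC[N]6S(=O)(c1ccc(cc1)C)=O`

Start at the metal and list what sits beside it: the hydride H6, the amine nitrogen N1 with its H1, a sulfonamide nitrogen and a ring ligand with methyl and isopropyl groups. N1 and the sulfonamide nitrogen are joined by a two-carbon bridge, and with Ru6 they form a five-membered ring. The partner is a ketone: C4 carries O3, a thienyl ring and a chain that ends at a carbon with a hydroxyl group and a second thienyl ring. Here is the step: `O[C@H](C[C:4](c1cccs1)=[O:3])c1cccs1.[RuH:6]<-1<-2<-3<-4<-56(<-[cH]7[cH]5[c]1(C(C)C)[cH]2[cH]3[c]74C)<-[NH2:1]CC[N]6S(=O)(c1ccc(cc1)C)=O>>O[C@H](C[C@H:4](c1cccs1)[OH:3])c1cccs1.[Ru:6]1<-2<-3<-4<-5<-6([NH:1]CC[N]1S(=O)(c1ccc(cc1)C)=O)<-[cH]1[cH]2[c]3(C)[cH]4[cH]5[c]61C(C)C`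

At the start Ru6 bears cymene and a tosylated ethylenediamine. What happens here is a transfer of two hydrogens, one from ruthenium and one from nitrogen, to a carbonyl group. In the drawing C4-H6 and O3-H1 form, and Ru6-H6 and N1-H1 break. In the final form, C4 is an alcohol carbon and N1 is an amido nitrogen on Ru6. Energies and geometries stem from OrbMol v2 (a neural network potential). The two molecules form a single complex at the start and at the end.

The forecaster was given the structures, the type of step, the method and a remark on the start, but no number. The forecaster judged H6 strongly hydridic, with the electron-rich ring ligand and the sulfonamide nitrogen pushing density onto ruthenium, and it took N1-H1 as acidic. It expected the carbonyl to dock with O3 hydrogen-bonded to H1 and C4 near H6, the aromatic ring on C4 gaining a weak edge-to-face attraction to the cymene ring. It reasoned that the thienyl group, donating into the carbonyl, made C4 less electrophilic than in a simple ketone, which raised the barrier somewhat and pushed the saddle point slightly later. It expected a concerted but asynchronous transfer in a compact cyclic arrangement, with the hydride leading and H1 moving late, and it judged the barrier modest, as the climb starts from a bound, pre-organised minimum. For the energy change, it reasoned that the bonds gained roughly offset the bonds lost plus the lost carbonyl conjugation, while nitrogen-to-metal donation and the new alcohol's hydrogen bond to N1 helped the product, leaving the step slightly uphill. At the transition state, it pictured C4-H6 still well stretched and Ru6-H6 only modestly elongated.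

Now the calculation. In the arrangement computed, the aromatic ring on C4 faces the ring ligand of Ru6. OrbMol v2 imitates ωB97M-V/def2-TZVPD; a small network trained at this level on like steps corrected the electronic energies. The electronic energies include no zero-point energy, while a hydrogen moves in this step. Gas-phase electronic energy is meant, measured from the starting form. The step takes a climb of 14.1 kcal/mol to the saddle point. One arrangement and conformer of the partners was followed, and a lower one may exist. The guess for the barrier, 9.0 kcal/mol, was 5.1 kcal/mol too low. The second minimum sits 4.4 kcal/mol above the first. On the end minus the start the forecaster said 2.0 kcal/mol, which is 2.4 kcal/mol too low. That leaves a barrier that comes to 9.7 kcal/mol for the way back.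

How far along is the transfer? At the saddle point the hydride lies nearer to carbon than to the metal but still bridges both, and the proton is on the move. C4-H6 reads 1.21 Å at the top of the barrier, and on C4-H6 at the saddle the forecaster named 1.50 Å, which is 0.29 Å too long. Ru6-H6 comes to 2.00 Å at the top of the barrier, and for Ru6-H6 at the saddle the guess stood at 1.76 Å, 0.24 Å too short. O3-H1 stands at 1.40 Å at the top of the barrier, and N1-H1 is 1.13 Å at the top of the barrier. O3-C4 is 1.33 Å at the top of the barrier, and Ru6-N1 stands at 2.09 Å at the top of the barrier. The angle Ru6-H6-C4 is 148° at the top of the barrier, and the angle N1-H1-O3 measures 163° at the top of the barrier. Bond lengths at the start and the end are left out, as too few were checked. A stop on the way, at an ion pair in which only the hydride has moved, is not ruled out by this method, and it would mean a second saddle point.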